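How far along its path does the saddle point of this step lie, and where does that stand among steps of its class?

Let us begin at the reactant end of the path, before any bond has started to change, with the step as drawn and its reacting atoms labelled: `[CH:9]#[N+:1][CH2-:7].CS/[CH:2]=[CH:6]/C>>CS[C@H:2]1[CH2:7][N:1]=[CH:9][C@@H:6]1C`. The step drawn here, read from left to right, is a 1,3-dipolar cycloaddition of a nitrile ylide to an alkene.

Take the two molecules one at a time. The nitrile ylide is `[CH:9]#[N+:1][CH2-:7]`, a chain of three heavy atoms: C9, N1 and C7. N1 stands in the middle and carries the formal positive charge. C7 stands at one end, with the formal negative charge and two hydrogens. C9 stands at the other end of the chain, at the carbon end of the carbon-nitrogen triple bond, and carries one hydrogen. This molecule has no other group: hydrogens are all that C7 and C9 bear.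

The alkene is `CS/[CH:2]=[CH:6]/C`. Its double bond joins C2 and C6. C2 bears one hydrogen and a sulfur atom, and that sulfur carries a methyl group. C6 bears one hydrogen and a methyl group. The two alkene carbons differ as drawn: sulfur stands directly on C2, and a carbon stands directly on C6.

Now pair up the ends. Two bonds form. C9-C6 forms, joining the ylide's one-hydrogen end to the alkene carbon with the methyl group. C7-C2 forms, joining the methylene end to the alkene carbon with the sulfur group. C6-C2 drops to a single bond, and C9-N1 drops from a triple to a double bond. No bond breaks, and every atom of both reactants stays in the product.

The product is `CS[C@H:2]1[CH2:7][N:1]=[CH:9][C@@H:6]1C`, a five-membered ring of four carbons and one nitrogen, with one carbon-nitrogen double bond in the ring. Read around it by labels: from C2 to C7, on to N1, on to C9, on to C6, and back to C2. The sulfur group stays on C2 and the methyl group stays on C6, so these two groups now stand on neighbouring ring atoms. C7 keeps its two hydrogens and C9 keeps its one. N1 carries no hydrogen, and the product as drawn has no formal charges.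

A bond's progress is the share made of its change in Wiberg bond order from end to end of the path; the energies, electronic, in the gas phase, at B3LYP-D3(BJ)/def2-SVP, count from the complex of the two partners. The barrier comes to 10.4 kcal/mol, the reaction energy to -62.5 kcal/mol. The saddle point in numbers: C9-C6 2.34 Å (bond order 0.27) and C7-C2 2.52 Å (bond order 0.23). On the mean the two forming bonds have come 25% of their way at the saddle point; the 166 steps of its class computed alike show a median of 23%, eight of ten between 17% and 27%: this step lies inside that span. Halved at the median of their reaction energies, -61.9 kcal/mol, these steps show a median of 22% at the saddle points of the more downhill half and of 24% in the other half: in this class the bonds have come less far at the saddle points of the more downhill steps; this step is of the more downhill half. Three classes computed alike, in the order of their median reaction energies, each with that median and with the median of how far the bonds have come at its saddle points: this step's class, 166 steps: -61.9 kcal/mol, 23%; a 4 pi electrocyclic ring closure of a pentadienyl cation, 43 steps: -19.5 kcal/mol, 29%; a [1,7]-sigmatropic hydrogen shift, 67 steps: -3.7 kcal/mol, 49%. Within 6 points of the median of this step's class: there lie eight of ten or more of its steps, and so much a next step of the class has to allow for; less far the more downhill that next step is. With the geometries unchanged, a better level, ωB97M-V/def2-TZVP, gives this step a reaction energy of -70.5 kcal/mol. At ωB97M-V/def2-TZVP the median reaction energy for this step's class would be about -70 kcal/mol in place of -61.9 kcal/mol.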